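Every bond stays in place on both sides of this step, and each atom keeps the same neighbours from start to end. Here is the molecule: `c1ccc2c(O[CH2:2][C:5](=[O:3])[N:4]3[CH2:1]COC[CH2:6]3)cccc2c1`. What happens here is a rotation about the bond from carbon to nitrogen of a tertiary amide. Read the drawing from the left: a naphthalene ring carries an ether oxygen, which leads to the methylene C2, and C2 is bonded to the carbonyl carbon C5. C5 also holds O3 and N4, and N4 sits inside a morpholine ring. That ring reaches N4 through two methylenes, C1 and C6, and its far side carries the ring oxygen. The turning axis is C5-N4: O3 and C2 ride on its carbon end, C1 and C6 on its nitrogen end. Which ring methylene faces O3 at the start, and which at the finish? How does the ring pass the carbonyl on the way? Does N4 keep its three bonds in one plane at the top of the climb? Does the axis itself stretch? What does the whole turn cost, and do the two ends differ in energy? Behind both geometries and energies stands OrbMol v2 (a neural network potential). First, the two ends. In the form it leaves C6 stands on the side of O3, and in the form it reaches C1 does. Now follow the torsions. In the form it leaves the torsion O3-C5-N4-C1 is about 170°, at the saddle point 58°, in the form it reaches about 0°. At the transition state the torsion O3-C5-N4-C6 comes to -65°; it is about -5° in the form it leaves and about -170° in the form it reaches. At the transition state both groups on N4 lean toward O3, one on each face of the carbonyl plane. The sum of the three bond angles at N4 goes from 360° in the form it leaves to about 330° at the saddle and to 360° in the form it reaches. Just one of the two paths over the top was followed. Now the distances. C5-N4 runs from 1.36 Å in the form it leaves to 1.43 Å at the saddle and to 1.36 Å in the form it reaches. C5-O3 passes from 1.22 Å through 1.20 Å at the transition state to 1.22 Å. C5-C2 turns as well on the way. C5-C2 runs from 1.52 Å in the form it leaves to 1.51 Å in the transition structure and to 1.52 Å in the form it reaches. That leaves the energies. Counting starts at the first minimum, with gas-phase electronic energy. The whole turn costs a barrier of 16.8 kcal/mol. The path was followed from a single starting conformer. End minus start is 0.0 kcal/mol, too little to call one the lower. C6 and C1 are alike in the drawing, so any gap between the ends comes from the shape of the rest. OrbMol v2 aims to copy ωB97M-V with def2-TZVPD.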